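How high is the climb in this reaction, and where on the path do the bonds change?

Begin with the drawing: `C/[N:2]=[CH:6]\O.C[CH2:8][CH3:3]>>C[CH:8]=[CH2:3].C[NH:2][CH2:6]O`. In the left partner, C6 carries a hydroxyl group and a double bond to N2, and N2 carries a methyl group. In the three-carbon partner, C8 carries a methyl group and stands next to the terminal carbon C3. Two bonds form, H8-C6 and H3-N2. Two bonds break, C8-H8 and C3-H3. Meanwhile C8-C3 rises to a double bond and C6-N2 drops to a single bond. The reacting atoms form a ring of six atoms at the transition state.

From these structures one would expect the step to cost energy overall, because making the alkene should cost more than saturating the carbon-nitrogen double bond recovers. The forecaster concluded that the transition state should lie late. The forecaster judged that the strong, unpolarized carbon-hydrogen bonds of the alkane would weigh on the barrier. The forecaster assumed that the hydroxyl group would give the only help. The forecaster argued that C8-H8 would have to stretch before C6 could accept H8, so the breaking of C8-H8 should precede the building of H8-C6. The forecaster pictured a path that would run in a single smooth stage.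

Now to the calculation. What follows is electronic energy at B3LYP-D3(BJ)/def2-SVP in the gas phase wherever nothing else is named, with each barrier counted from the complex of the two partners. Throughout, bond orders are Wiberg bond orders in the IAO basis.

Begin with H8 and H3: at 3% of the stretch of the path in which the bonds change the electronic energy at B3LYP-D3(BJ)/def2-SVP in the gas phase is 18.2 kcal/mol above the complex of the two partners, with H8-C6 at 1.84 Å (bond order 0.05), H3-N2 at 1.81 Å (0.06), C8-H8 at 1.11 Å (0.90), C3-H3 at 1.09 Å (0.90).

Where does the transition state lie? The transition state lies at 53% of the stretch of the path in which the bonds change. In the calculation, the climb comes out as a barrier of 56.6 kcal/mol in electronic energy above the complex of the two partners at B3LYP-D3(BJ)/def2-SVP in the gas phase. Beside it stands a barrier of 63.7 kcal/mol in electronic energy above the complex of the two partners at ωB97M-V/def2-TZVP//B3LYP-D3(BJ)/def2-SVP in the gas phase. On the height of the climb, the blind forecast of 62.0 kcal/mol for the barrier in electronic energy above the complex of the two partners at B3LYP-D3(BJ)/def2-SVP in the gas phase came out 5.4 kcal/mol too high. The blind forecast that the transition state would be late does not hold: judged by how far the bond changes have come, the transition state is central.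

Do the bonds change together or one after the other? The forecast that the path would run in one stage holds: along the path the bonds change in one stage. Look at H8: C8-H8 reaches half of its change at 54% of the stretch of the path in which the bonds change, and H8-C6 reaches half of its change at 54% of that stretch. Concerning the sequence of these two bonds, the blind forecast that C8-H8 would change before H8-C6 along the path stays open: the calculation does not settle it. Turn to H3: C3-H3 reaches half of its change at 48% of the stretch of the path in which the bonds change, and H3-N2 reaches half of its change at 48% of that stretch.

How do the two hydrogens stand at the saddle point? At the transition state, H8-C6 is less advanced than H3-N2, and C3-H3 is further along than C8-H8 at the transition state.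

Look once more at H8 and H3: at 75% of the stretch of the path in which the bonds change the electronic energy at B3LYP-D3(BJ)/def2-SVP in the gas phase is 44.2 kcal/mol above the complex of the two partners, with H8-C6 at 1.13 Å (bond order 0.81), H3-N2 at 1.04 Å (0.80), C8-H8 at 1.66 Å (0.13), C3-H3 at 1.72 Å (0.11). The point at 75% of that stretch is not the path's end: its energy stands 29.7 kcal/mol above the minimum at the product end of the path. The calculation gives a 14.5 kcal/mol reaction energy in electronic energy between the minima at the two ends of the path at B3LYP-D3(BJ)/def2-SVP in the gas phase.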